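What barrier, what lengths of the two breaking bonds and what kind of transition state belong to the step `O=[S@@:3]1[CH2:6][C:8](c2cccc(C(F)(F)F)c2)=[CH:2][CH2:5][O:4]1>>O=[S:3]=[O:4].FC(F)(F)c1cccc([C:8](=[CH2:6])[CH:2]=[CH2:5])c1`?

The forecaster could see the structures and the bonds that change, and it could see no number of the calculation. As drawn, from left to right, this step is a retro-hetero-Diels-Alder loss of sulfur dioxide from a sultine to a diene.

Read off the drawing, the reactant is a six-membered ring that runs S3, C6, C8, C2, C5, O4 and back to S3. S3 also bears an oxygen outside the ring, and C8 bears a benzene ring with a trifluoromethyl group in the meta position. The ring holds one carbon-carbon double bond, C8-C2. C5 and C6 are both methylene carbons as drawn, C5 joined to O4 and C6 joined to S3. Two bonds break, C6-S3 and C5-O4. C6-C8 rises to a double bond, C2-C5 rises to a double bond, C8-C2 drops to a single bond and O4-S3 rises to a double bond. S3 keeps both oxygens. The drawing then leaves sulfur dioxide `O=S=O` and the diene `C=CC(=C)c1cccc(C(F)(F)F)c1`.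

The forecaster pictured one pericyclic transition state with both bonds stretched at the same time and by unequal amounts. It reasoned that the carbon-sulfur bond started out long and weak, and it expected that stretch to look the larger of the two in absolute terms. The forecaster judged the carbon-oxygen bond short and strong in the reactant. The forecaster argued that oxygen would be the better leaving partner and that growing allylic character at C5 would help this bond along. The forecaster expected the transition state to lie midway between reactant and products. The forecaster reasoned that the two sides would lie close together in electronic energy. The forecaster thought that the trifluoromethyl group would draw electron density from the emerging diene and would push the barrier up slightly.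

Lengths come up with the carbon-sulfur bond. The optimised reactant has a C6-S3 distance of 1.90 Å at the reactant end of the path, and the saddle point has a C6-S3 distance of 2.30 Å at the transition state. The forecast of 2.45 Å for C6-S3 came out 0.15 Å too long, which counts as a hit. The carbon-oxygen bond is taken at the same two points of the path, with a C5-O4 distance of 1.44 Å at the reactant end of the path and a C5-O4 distance of 1.97 Å at the transition state. The forecast of 2.05 Å for C5-O4 came out 0.08 Å too long, which counts as a hit. The guess that the carbon-sulfur stretch would be the larger does not hold: C6-S3 stays the longer bond, but C5-O4 lengthens more.

The saddle point carries a single imaginary frequency of 384i cm-1, and the path has a single stage. Of the stretching of the two breaking bonds in the imaginary mode, C5-O4 makes up 77%.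

The kind of transition state takes bond orders to answer. By bond order is meant the Wiberg bond order in the IAO basis, by charge the IAO charge, at B3LYP-D3(BJ)/def2-SVP. At the saddle point, the bond order of C6-S3 at the transition state, 0.42, and that of C5-O4, 0.40, are about the same. The four carbons of the coming diene show a bond order of 1.36 for C6-C8 at the transition state, a bond order of 1.42 for C2-C5 and a bond order of 1.38 for C8-C2. The sulfur and the ring oxygen share a bond order of 1.12 for O4-S3. Charges can be read on the atoms of the carbon-oxygen bond. The oxygen starts from -0.55 e on O4 at the reactant end of the path and arrives at -0.67 e on O4 at the transition state. The carbon partner starts from -0.07 e on C5 at the reactant end of the path and arrives at -0.12 e on C5 at the transition state. How far each breaking bond has travelled is the remaining part of this question. C6-S3 has covered 51% of the way to its product bond order, and C5-O4 has covered 58% of the way to its product bond order. On average the two breaking bonds stand at 55% of their change in bond order. The blind forecast that the transition state would be central holds: this is a central transition state.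

That leaves the energy. Unless something else is named, an energy here is an electronic energy with zero-point energy at ωB97M-V/def2-TZVP on geometries from B3LYP-D3(BJ)/def2-SVP in the gas phase, and a barrier is counted from the reactant at its lowest located minimum. The transition state computed for this step is the exo one; the endo one lies lower in energy. The step as a whole carries a 6.2 kcal/mol reaction energy in electronic energy with zero-point energy between the separate, relaxed molecules of the two sides at ωB97M-V/def2-TZVP//B3LYP-D3(BJ)/def2-SVP in the gas phase. Two continuum media come next. Going from the gas phase to the SMD (solvation model based on density) continuum model of toluene at B3LYP-D3(BJ)/def2-SVP, in electronic energy, moves the barrier, counted from the reactant at its lowest located minimum, by 0.3 kcal/mol, which counts as about the same. Going from the gas phase to the SMD (solvation model based on density) continuum model of acetonitrile at B3LYP-D3(BJ)/def2-SVP, in electronic energy, moves the barrier, counted from the reactant at its lowest located minimum, by 0.4 kcal/mol, which counts as about the same. The functionals and basis sets give the last answer. The barrier in electronic energy with zero-point energy above the reactant at its lowest located minimum in the gas phase, always with the saddle point and the minima on both sides as optimised at B3LYP-D3(BJ)/def2-SVP, comes to 19.3 kcal/mol at B3LYP-D3(BJ)/def2-SVP, 25.2 kcal/mol at PBE0-D3(BJ)/def2-SVP, 20.9 kcal/mol at PBE0-D3(BJ)/def2-TZVP, 27.7 kcal/mol at ωB97X-D/def2-SVP and 24.1 kcal/mol at ωB97M-V/def2-TZVP. The blind forecast of 23.0 kcal/mol for the barrier in electronic energy with zero-point energy above the reactant at its lowest located minimum at ωB97M-V/def2-TZVP//B3LYP-D3(BJ)/def2-SVP in the gas phase came out 1.1 kcal/mol too low, which counts as a hit.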